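`N#CC/[CH:7]=[S+:9]/[O-:8].CC(=O)[C:1]#[CH:2]`

On C7 of `N#CC/[CH:7]=[S+:9]/[O-:8]` sit one hydrogen and a cyanomethyl group, whose methylene separates the cyano group from C7. C7 is doubly bonded to S9. S9, with a formal positive charge, carries O8, with a formal negative charge. In `CC(=O)[C:1]#[CH:2]` a triple bond joins C1 and C2: C1 bears an acetyl group, and C2, the terminal carbon, bears one hydrogen. The whole step as drawn is `N#CC/[CH:7]=[S+:9]/[O-:8].CC(=O)[C:1]#[CH:2]>>CC(=O)[C:1]1=[CH:2][C@@H:7](CC#N)[S:9][O:8]1`. As drawn, from left to right, this step is a 1,3-dipolar cycloaddition of a sulfine (a thiocarbonyl oxide) to an alkyne.

Which atoms of the two molecules meet? The chain C7, S9, O8 offers its two ends to the two carbons of the triple bond. C7 meets C2, the end of the alkyne that carries hydrogen, and O8 meets C1, the carbon that carries the acetyl group. S9, the middle atom of the chain, gains no new partner.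

Which bonds change? Two bonds form: C7-C2 and O8-C1. C7-S9 drops to a single bond. C2-C1, a triple bond as drawn, is a double bond in the product. No bond drawn in the reactants is lost, and the acetyl group and the cyanomethyl group stay on their carbons.

What shape do the reacting atoms take between the two sides? At the saddle point C1, C2, C7, S9 and O8 form a ring of five atoms.

What is new in the product? In `CC(=O)[C:1]1=[CH:2][C@@H:7](CC#N)[S:9][O:8]1` a ring of five atoms holds sulfur and oxygen side by side, and the formal charges are gone. C7 now bears hydrogen, the cyanomethyl group and the new bond to C2, and it is a stereocentre, drawn in one configuration. C1 bears the acetyl group and O8, and C2 keeps its hydrogen.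

B3LYP-D3(BJ)/def2-SVP for energies, geometries and harmonic frequencies alike, ideal gases at 298.15 K and 1 atm each; in this class two molecules meet at the saddle point, and barriers count from the separated molecules. A Gibbs free energy of activation adds to the electronic barrier the changes in zero-point energy, thermal enthalpy and, times minus the temperature, entropy. The barrier goes from 5.7 kcal/mol in electronic energy to 19.3 kcal/mol in free energy: by +13.6 kcal/mol. By itself the entropy term is +13.2 kcal/mol: two molecules that moved freely are one unit at the saddle point, and that motion is now vibration. Four in five of 615 counted reactions of the class show a correction from +12.6 kcal/mol to +15.3 kcal/mol, median +13.8 kcal/mol; here it lies inside that range. Among these reactions a correction of +13.8 kcal/mol brought the electronic barrier to the one in free energy, within a margin of 1.5 kcal/mol, in at least four cases in five. Here: 19.5 kcal/mol by the sum, 19.3 kcal/mol by the calculation: 0.2 kcal/mol apart, inside the margin. A basis as small as def2-SVP describes oxidised sulfur poorly. This step's electronic barrier is better taken from ωB97M-V/def2-TZVP, which on the same geometries gives 16.7 kcal/mol.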